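A: Which bonds have to be made and broken in `[CH3:7][OH:8].CC(C)[CH:2]=[O:9]>>[CH2:7]=[O:8].CC(C)[CH2:2][OH:9]`, and what does the calculation make of the barrier?

B: The step drawn here, read from left to right, is an uncatalysed transfer of two hydrogens from an alcohol to a carbonyl group. The bonds to be made are H7-C2 and H8-O9, and the bonds to be broken are H7-C7 and O8-H8. The alcohol is methanol: C7 carries H7 and two further hydrogens, and O8 carries H8. The carbonyl compound is isobutyraldehyde, in which C2 carries one hydrogen and an isopropyl group and is double-bonded to O9. H7 passes from C7 to C2, and H8 passes from O8 to O9. C7-O8 rises to a double bond in the product formaldehyde. C2-O9 drops to a single bond in the product isobutanol, where O9 carries the former H8. The level is B3LYP-D3(BJ)/def2-SVP throughout, and the kind of energy is electronic; the structures are the gas-phase ones throughout, and a solvent model is laid on them in single-point calculations; each barrier stands above the separated molecules. The barrier of this step is 22.3 kcal/mol in the gas phase, 23.5 kcal/mol in a conductor-like polarizable continuum model of toluene, and the shift is +1.2 kcal/mol. Taking the 249 counted steps of the class together, the barrier shifts by a median of +1.4 kcal/mol, in eight of ten steps by +1.0 kcal/mol to +1.7 kcal/mol; this step, itself counted, lies within that span. As for a further step of this class, add 1.4 kcal/mol to its barrier in the gas phase to estimate the one in the conductor-like model of toluene; the margin on that is 0.4 kcal/mol, the farthest that the span runs from its median; the margin tells how well the one medium's barrier can stand in for the other's, nothing on the continuum model's accuracy. For the step at hand, 22.3 kcal/mol plus 1.4 kcal/mol gives 23.7 kcal/mol, beside 23.5 kcal/mol computed in the conductor-like model of toluene; the gap, 0.2 kcal/mol, lies inside the margin; had nothing been added, 1.2 kcal/mol would lie between the two. B3LYP-D3(BJ)/def2-SVP puts this step's gas-phase barrier too low: on the same geometries ωB97M-V/def2-TZVP gives 30.5 kcal/mol.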